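In `[CH:7]#[N+:2][O-:9].CC[C:3]#[C:4]C(=O)OC>>CC[c:3]1[o:9][n:2][cH:7][c:4]1C(=O)OC` the bonds that have to be made are C7-C4 and O9-C3, and the bonds that have to give up triple-bond character are C7-N2 and C4-C3. As drawn, from left to right, this step is a 1,3-dipolar cycloaddition of a nitrile oxide to an alkyne.

The nitrile oxide `[CH:7]#[N+:2][O-:9]` is a chain of three heavy atoms. C7 carries one hydrogen and is joined by a triple bond to N2. N2, the middle atom, carries the formal positive charge and is joined by a single bond to O9, which carries the formal negative charge. The two ends of this chain, C7 and O9, are the atoms that take on new partners, while N2 gains no new bond.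

The alkyne `CC[C:3]#[C:4]C(=O)OC` is substituted at both ends of its triple bond. C3 bears an ethyl group, and C4 bears a methyl ester group, attached through its carbonyl carbon. The two ends of the alkyne thus differ, and the pairing drawn here joins the carbon end of the nitrile oxide to the ester-bearing C4 and its oxygen end to the ethyl-bearing C3.

Two bonds form in this step and none breaks: N2 stays bonded to both C7 and O9, and C3 stays bonded to C4. The ethyl and ester groups are carried through unchanged. The product `CC[c:3]1[o:9][n:2][cH:7][c:4]1C(=O)OC` is a five-membered ring closed by the new C7-C4 and O9-C3 bonds, drawn with neutral N2 and O9. C3 now bears the ethyl group and O9, C4 bears the ester group and C7, and C7 keeps its hydrogen.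

Geometries from B3LYP-D3(BJ)/def2-SVP; on them electronic energies in the gas phase, barriers from the separated molecules. +4.2 kcal/mol: by so much this step's barrier moves from B3LYP-D3(BJ)/def2-SVP, 9.5 kcal/mol, to ωB97M-V/def2-TZVP, 13.7 kcal/mol. Eight of ten of the 107 steps of its class computed alike show a move between +3.4 kcal/mol and +6.1 kcal/mol, with a median of +4.4 kcal/mol: this step lies inside that span. In eight of ten or more of these steps the class's median, added to the barrier at B3LYP-D3(BJ)/def2-SVP, gave the barrier at ωB97M-V/def2-TZVP to within 1.7 kcal/mol: on a next step of the class computed alike allow for that much. On this step itself 9.5 kcal/mol with the median added gives 13.9 kcal/mol, 0.2 kcal/mol from the 13.7 kcal/mol at ωB97M-V/def2-TZVP: within that allowance.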